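Student: How high is the barrier for this ring closure, and how does the answer depend on the level at which it is evaluated?

Tutor: Let us start with the structures as drawn. One partner is `CC(=O)[C:1]#[N+:7][O-:3]`. Its carbon C1 carries an acetyl group and is drawn with a triple bond to N7, which bears a formal positive charge; N7 in turn is bonded to O3, which bears a formal negative charge. The other partner is `CS(=O)(=O)/[CH:9]=[CH:8]/C`. Here C9 holds a methylsulfonyl group, C8 holds a methyl group, and the two carbons are joined by a double bond. The product is `CC(=O)[C:1]1=[N:7][O:3][C@H:9](S(C)(=O)=O)[C@H:8]1C`, a ring of five members as drawn.

What has to happen between these drawings? Two new bonds are needed: C1-C8 forms and O3-C9 forms. Meanwhile C1-N7 drops to a double bond and C8-C9 drops to a single bond. At the saddle point the reacting atoms C1, N7, O3, C9 and C8 form a ring of five atoms.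

The structures tell us which bonds change, yet they are silent on the energy. How high is the climb from the two separate partners to that saddle point? And what does each level say about it when the optimised structures stay as they are? A convention comes ahead of any figure: energies are given in electronic energy at B3LYP-D3(BJ)/def2-SVP in the gas phase, unless something else is named, and a barrier is counted from the separated molecules.

For the geometry's own level, the calculation finds a 4.3 kcal/mol barrier in electronic energy above the separated molecules at B3LYP-D3(BJ)/def2-SVP in the gas phase. The energy of the whole step is a -48.3 kcal/mol reaction energy in electronic energy between the separate, relaxed molecules of the two sides at B3LYP-D3(BJ)/def2-SVP in the gas phase.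

Now take the next level by name, as a single point on the same optimised structures. It yields an 8.4 kcal/mol barrier in electronic energy above the separated molecules at M06-2X/6-31G(d)//B3LYP-D3(BJ)/def2-SVP in the gas phase. Set against the geometry's own level, in electronic energy in the gas phase, the change from B3LYP-D3(BJ)/def2-SVP to M06-2X/6-31G(d)//B3LYP-D3(BJ)/def2-SVP raises the barrier, counted from the separated molecules, by 4.1 kcal/mol. For the step as a whole this level returns a -57.3 kcal/mol reaction energy in electronic energy between the separate, relaxed molecules of the two sides at M06-2X/6-31G(d)//B3LYP-D3(BJ)/def2-SVP in the gas phase.

The remaining level is handled in the same way. Its result is a 10.1 kcal/mol barrier in electronic energy above the separated molecules at ωB97M-V/def2-TZVP//B3LYP-D3(BJ)/def2-SVP in the gas phase, and the step as a whole comes out as a -53.5 kcal/mol reaction energy in electronic energy between the separate, relaxed molecules of the two sides at ωB97M-V/def2-TZVP//B3LYP-D3(BJ)/def2-SVP in the gas phase. As for the shift, in electronic energy in the gas phase, the change from B3LYP-D3(BJ)/def2-SVP to ωB97M-V/def2-TZVP//B3LYP-D3(BJ)/def2-SVP raises the barrier, counted from the separated molecules, by 5.9 kcal/mol.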